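`O=C1CC/[N+:7](=[CH:5]\c2ccccc2)[N-:6]1.C[CH:9]=[O:3]`

The single change sits on C5: one member carries a phenyl group there, the other an isopropyl group. The phenyl member runs as `O=C1CC/[N+:7](=[CH:5]\c2ccccc2)[N-:6]1.C[CH:9]=[O:3]>>C[C@@H:9]1[N:6]2C(=O)CC[N:7]2[C@@H:5](c2ccccc2)[O:3]1`. The isopropyl member starts from `CC(C)/C=[N+]1\CCC(=O)[N-]1` and meets the same partner, `CC=O`. Everything else in the two structures is identical.

Where does the varied group stand relative to the reacting atoms? Two bonds form, C5-O3 and N6-C9, while C5-N7 and O3-C9 each drop to a single bond. C5 gains a bond, and the group is attached directly to that atom.

A sceptic has to establish several things here. Does the change of group alter the barrier at all? Does it touch the new bond at C5? Does it reach N6-C9, at the other end of the forming ring? And does the step end in the same place?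

The barrier comes first, and its terms need fixing before any value means anything: unless something else is named, barriers are counted from the separated molecules and given in electronic energy, in the gas phase, at ωB97M-V/def2-TZVP//B3LYP-D3(BJ)/def2-SVP. Between the two members, from the isopropyl member to the phenyl member the barrier in electronic energy above the separated molecules at ωB97M-V/def2-TZVP//B3LYP-D3(BJ)/def2-SVP in the gas phase goes up by 1.6 kcal/mol, from -1.6 kcal/mol to 0.0 kcal/mol.

Now the transition states, both of them exo. The bond to inspect next is C5-O3, on the carbon that bears the varied group, with N6-C9 beside it. The optimised phenyl structure has 2.02 Å for C5-O3 and 1.87 Å for N6-C9 at the transition state of the phenyl member. The isopropyl structure has 2.01 Å for C5-O3 and 1.90 Å for N6-C9 at the transition state of the isopropyl member.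

Distances alone leave open how far each bond has changed, and that requires a definition: bond orders are Wiberg bond orders in the IAO basis, at B3LYP-D3(BJ)/def2-SVP. In the calculation, the two members are about the same in the C5-O3 distance, the share of its change in bond order that C5-O3 has made and the share of its change in bond order that N6-C9 has made, all at the transition state. As for the place of the saddle point on the path, the transition state is central in both members.

What about the end of the step? For the two products, the reaction energy in electronic energy between the separate, relaxed molecules of the two sides at ωB97M-V/def2-TZVP//B3LYP-D3(BJ)/def2-SVP in the gas phase for the isopropyl member, -30.5 kcal/mol, and that for the phenyl member, -30.3 kcal/mol, are about the same.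

One check remains: what does the method used for the geometries give for the barrier? The barrier in electronic energy above the separated molecules at B3LYP-D3(BJ)/def2-SVP in the gas phase for the isopropyl member, -3.1 kcal/mol, is lower than that for the phenyl member, 1.2 kcal/mol.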